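`[RhH2+:5]<-1<-2(<-[P:4](C)(c3c([P:3]2(C)C)cccc3)C)(<-[CH:1](CC(C)(/C=C2/C(CC[C@H]2C(=C)C)=O)C)=[CH2:6]1)<-[OH]C`

We put the step on the board and look first at H5 and C6: `[RhH2+:5]<-1<-2(<-[P:4](C)(c3c([P:3]2(C)C)cccc3)C)(<-[CH:1](CC(C)(/C=C2/C(CC[C@H]2C(=C)C)=O)C)=[CH2:6]1)<-[OH]C>>[RhH+:5]<-1(<-[OH]C)([C@@H:1](CC(C)(/C=C2\[C@H](C(C)=C)CCC2=O)C)[CH3:6])<-[P:4](C)(c2c([P:3]1(C)C)cccc2)C`. C6-H5 forms, and Rh5-H5 and Rh5-C6 pass into an agostic contact. The drawing shows an insertion of an alkene into one rhodium-hydrogen bond of a cationic dihydride. Now we read what sits on the metal. In the starting complex Rh5 bears bis(dimethylphosphino)benzene and methanol. Both geometries and energies were obtained with the neural network potential OrbMol v2. Rh5 also carries H5 and a second hydrogen, and it holds the alkene C1-C6 side-on. From C1 a chain runs through a methylene and a carbon with two methyl groups to an alkene on a five-membered ketone ring, and that ring bears an isopropenyl group. C1 stays on Rh5, and the second hydrogen stays there too. The drawing leaves us some questions. Must the alkene turn before H5 can reach C6? The alkene starts lined up with the bond from Rh5 to H5, so no turn is in the barrier. How many ligand arrangements do we have in hand? One arrangement of the ligands was computed. Now we follow the shape from point to point. Rh5-H5 is 1.58 Å at the outset, 1.63 Å at the top and 1.86 Å at the finish. Rh5-C6 reads 2.24 Å at the top, against 2.27 Å at the outset and 2.32 Å at the finish. C1-C6 passes from 1.37 Å at the outset to 1.42 Å at the top and to 1.49 Å at the finish. At the outset the angle Rh5-H5-C6 is 69°, at the top about 90°, at the finish 97°. On the far side of the metal we watch the phosphorus atoms and C1. Rh5-P3 is 2.35 Å at the outset, 2.30 Å at the top and 2.22 Å at the finish. At the outset Rh5-P4 is 2.25 Å, at the top 2.30 Å, at the finish 2.35 Å. Rh5-C1 moves from 2.14 Å at the top to 2.06 Å at the finish. How far apart do H5 and C6 stand along the way? No length is given for C6-H5 in the transition state, where the method is less sure. At the finish C6-H5 measures 1.19 Å. Does the metal let go of them at the end? At the end H5 and C6 are held by Rh5 in an agostic contact that is not drawn. We turn to the energies and check where they come from. OrbMol v2 approximates ωB97M-V/def2-TZVPD, and a small network taught at this level on like steps corrected the electronic energies. What accompanies the cation in the calculation? The system carries one positive charge, and the counterion was left out. Numbers mean gas-phase electronic energy, measured from the first minimum. The hydrogen crosses a 5.4 kcal/mol barrier. The barrier comes from a single starting conformer. End minus start is 0.7 kcal/mol, too little to call one the lower. Electronic energies hold no zero-point energy, while a hydrogen moves in this step. This is a single step of the cycle, from a complex taken as formed.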